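I start with what the forecaster could see. It had the two drawn structures, the list of changing bonds, the method and the medium. It had no energy, no distance and no bond order from the calculation. I put myself in the same position and read the drawing.

The reactant is `[H]/[N:5]=[CH:4]/[C:9](O)=[C:6](\N)O`. H4 sits on C4. C4 is doubly bonded to N5 and singly bonded to C9. C9 carries a hydroxyl group and is doubly bonded to C6. C6 carries an amino group and a hydroxyl group. The product is `N[CH:6](O)[C:9](O)=[C:4]=[NH:5]`. There the former H4 sits on C6. So the job is clear to me: C4-H4 breaks, C6-H4 forms. C6-C9 drops to a single bond. C9-C4 rises to a double bond. The hydrogen passes over C9 on its way. H4, C4, C9 and C6 close a four-membered ring at the saddle point, and N5 stays outside it.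

Now the forecaster's line of thought. The forecaster reasoned that a hydrogen bridging the two ends of a three-carbon unit would be poorly bonded to both carbons. It expected such a tight four-centre arrangement to cost a lot of energy. The forecaster argued that the amino and hydroxyl groups on C6 would do nothing to help, because they should make C6 a poor taker of a hydrogen leaving with hydride-like character. On the barrier it therefore guessed a very large value. The forecaster thought that the step would run uphill, so the transition state should look like the product. It expected the breaking bond to be stretched beyond the forming one. The forecaster pictured both carbon-hydrogen distances in the same bridged range, and it expected the breaking one to be the longer of the two.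

I turn to the calculation, geometry first. I begin with the bond that breaks. The optimised reactant has C4-H4 at 1.11 Å at the reactant end of the path. At the saddle point I find C4-H4 at 1.45 Å at the transition state. For this distance, the forecast of 1.48 Å for C4-H4 was 0.03 Å too long, which counts as a hit.

Next the bond that forms. The same structure shows C6-H4 at 1.54 Å. The forecast of 1.38 Å for C6-H4 was 0.16 Å too short. The guess that the breaking bond would be longer than the forming one does not hold. Once the hydrogen has arrived, the path ends with C6-H4 at 1.12 Å at the product end of the path.

Distances are one measure. I also want to know how far the bonding itself has moved. A convention before I go on: by bond order is meant the Wiberg bond order in the IAO basis, by charge the IAO charge, at B3LYP-D3(BJ)/def2-SVP. The hydrogen keeps a C4-H4 bond order of 0.42 at the transition state and has a C6-H4 bond order of 0.39. The carbon frame answers with a C6-C9 bond order of 1.06 and a C9-C4 bond order of 1.52. Outside the ring the calculation finds a C4-N5 bond order of 1.79. In terms of progress, C4-H4 has made 55% of its change in bond order, and C6-H4 has made 43% of its change in bond order. Averaged, the two forming and breaking bonds have made 49% of their change in bond order on average. Where the saddle point lies on the path: the blind forecast that the transition state would be late does not hold: this is a central transition state.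

What does the hydrogen carry while it crosses? I compare a charge of 0.10 e on H4 at the reactant end of the path with a charge of 0.00 e on H4 at the transition state.

Energy is what remains. I fix the terms: the level is ωB97M-V/def2-TZVP//B3LYP-D3(BJ)/def2-SVP in the gas phase and the energies are given in electronic energy, unless something else is named; a barrier is counted from the minimum at the reactant end of the path. From end to end the step has a reaction energy in electronic energy between the minima at the two ends of the path at ωB97M-V/def2-TZVP//B3LYP-D3(BJ)/def2-SVP in the gas phase that comes to 33.1 kcal/mol. The climb to the four-membered ring comes out as a 77.7 kcal/mol barrier in electronic energy above the minimum at the reactant end of the path at ωB97M-V/def2-TZVP//B3LYP-D3(BJ)/def2-SVP in the gas phase. Against that number, the blind forecast of 62.0 kcal/mol for the barrier in electronic energy above the minimum at the reactant end of the path at ωB97M-V/def2-TZVP//B3LYP-D3(BJ)/def2-SVP in the gas phase was 15.7 kcal/mol too low.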